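The step is drawn as `O=C(C(F)(F)F)[C:7]#[N+:8][S-:4].C1CC1[C:3](C1CC1)=[O:2]>>O=C(C(F)(F)F)[C:7]1=[N:8][S:4][O:2][C:3]1(C1CC1)C1CC1`. On the left-hand molecule, C7 bears a carbonyl group whose carbon carries a trifluoromethyl group, and C7 is triple-bonded to N8. N8 carries a formal positive charge and is bonded to the terminal atom S4, which carries a formal negative charge. The second molecule is a ketone: its carbonyl carbon C3 bears two cyclopropyl groups and is double-bonded to O2. The step drawn here, read from left to right, is a 1,3-dipolar cycloaddition of a nitrile sulfide to a carbonyl group. This way round is one of two ways in which these two partners could add; calculation alone does not settle which way such partners take in an experiment. Two bonds form: C7-C3 joins the carbon of the nitrile sulfide to the carbonyl carbon of the ketone, and S4-O2 joins the sulfur to the ketone oxygen. C3-O2 drops to a single bond. C7-N8, drawn as a triple bond on the left, is drawn as a double bond on the right. The formal charges on N8 and S4 are absent from the drawn product. C7, N8, S4, O2 and C3 make up a five-membered ring in that product. C7 has two neighbours on the left and three on the right; C3 has three on the left and four on the right. The new C7-C3 bond links a carbon bearing the trifluoromethyl-substituted carbonyl group to a carbon bearing both cyclopropyl groups. Every barrier here is an electronic energy at B3LYP-D3(BJ)/def2-SVP; every structure stays as optimised in the gas phase; a solvent model changes the energy alone; the zero of every barrier is the separated molecules. The barrier of this step is 14.6 kcal/mol in the gas phase, 16.1 kcal/mol in a conductor-like polarizable continuum model of toluene: a change of +1.5 kcal/mol. Across the 52 steps counted in this class, this change of medium moves the barrier by +1.9 kcal/mol in the median; +1.2 kcal/mol to +2.7 kcal/mol covers eight of ten steps; this step, itself not counted, lies within that span. Should a further step of the class come up, add 1.9 kcal/mol to its barrier in the gas phase to estimate the one in the conductor-like model of toluene; the margin that goes with the estimate is 0.8 kcal/mol (so far does the span reach from its median); what the margin covers is the shift's spread among the counted steps, not a model's error. For the step at hand, 14.6 kcal/mol plus 1.9 kcal/mol gives 16.5 kcal/mol, while the conductor-like model of toluene gives 16.1 kcal/mol, and that leaves 0.4 kcal/mol, inside the margin; the barrier in the gas phase, left as it is, lies 1.5 kcal/mol from the value computed in the conductor-like model of toluene.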